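Read `O=[C:3]=[CH:9]Br.C1CO[CH:1]=[CH:5]C1>>O=[C:3]1[C@H:9](Br)[C@@H:1]2OCCC[C@H:5]12` for the bonds you have to make: C9-C1 and C3-C5. As drawn, from left to right, this step is a [2+2] cycloaddition of a ketene with an alkene to a cyclobutanone.

What stands on the left? One molecule is bromoketene, a short open chain in which C3 is doubly bonded to its oxygen and doubly bonded to C9. The bromine sits on C9, which also carries one hydrogen. The other molecule is dihydropyran, a six-membered ring with one oxygen and one carbon-carbon double bond, C5-C1. The ring oxygen sits on C1, and a ring methylene group sits on C5.

And on the right? You now have a single molecule, with two rings that share the edge C5-C1. One is a cyclobutanone, made up of C3, C9, C1 and C5, with C3 as its carbonyl carbon. The other is the six-membered ring that contains the oxygen. Which atoms have been joined? C9, the carbon with the bromine, is joined to C1, the carbon with the ring oxygen, and that is one new bond. C3 is joined to C5, and that is the other. What is gone? C9-C3 drops to a single bond, and C5-C1 drops to a single bond. How many stereocentres do you count? The left side has none, and the product as drawn has three: C9, C1 and C5.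

The two reaction energies told here are taken between the separate, relaxed molecules of the two sides, as the product side's energy less the reactant side's; the level is B3LYP-D3(BJ)/def2-SVP in the gas phase, for geometries and harmonic frequencies too; in this class two molecules become one. This step has an electronic reaction energy of -29.0 kcal/mol; with zero-point energy it stands at -25.4 kcal/mol: a correction of +3.6 kcal/mol. Zero-point energy is what vibrations hold even at absolute zero; where two molecules join, part of their translation and rotation turns into new vibrations, which add to the product side's zero-point energy. Across all classes, over 22,029 computed steps in which two molecules become one (none larger than 28 non-hydrogen atoms), the correction has a median of +4.5 kcal/mol, and four in five lie between +3.4 kcal/mol and +5.6 kcal/mol; for a step whose class is not counted, that gives: electronic reaction energy plus 4.5 kcal/mol, margin 1.1 kcal/mol. That margin comes from the classes counted, most of them cycloadditions, and holds less often outside them. Narrowed to this class (85 counted steps) the median correction is +4.1 kcal/mol and four in five fall between +3.5 kcal/mol and +5.0 kcal/mol; this step lies inside that range. On a further step of the class the estimate of the reaction energy with zero-point energy is its electronic reaction energy plus 4.1 kcal/mol, give or take 0.9 kcal/mol, that range's farthest reach from its median; a margin here is on the correction alone, not on the reaction energy's own accuracy. Here the rule by the count of molecules yields -24.5 kcal/mol and the calculation -25.4 kcal/mol: a gap of 0.9 kcal/mol, inside that rule's margin of 1.1 kcal/mol. With the class known, -29.0 kcal/mol plus 4.1 kcal/mol comes to -24.9 kcal/mol, which leaves 0.5 kcal/mol to the computed -25.4 kcal/mol, inside the class's margin of 0.9 kcal/mol; the nearer estimate is the class's.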